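What could the forecaster see? It had the drawing of the step, the bonds marked as changing, the level and the medium: `c1coc([CH2:5][OH:7])n1.C[N:1]=[CH2:6]>>c1coc([CH:5]=[O:7])n1.C[NH:1][CH3:6]`. What it lacked was any number of the calculation: no energy, no length, no bond order.

The step drawn here, read from left to right, is an uncatalysed transfer of two hydrogens from an alcohol to an imine. Partner A is `[OH:7][CH2:5]c1ncco1`, which bears O7, H5, C5 and H7, and partner B is `[CH2:6]=[N:1]C`, which bears N1 and C6.

What can be read from the drawing alone? H5 leaves C5 and H7 leaves O7, so H5-C5 and O7-H7 break. H5-C6 and H7-N1 form. C5-O7 rises to a double bond and C6-N1 drops to a single bond. C5 carries a five-membered ring with one oxygen and one nitrogen, and that ring changes no bond in the drawing. N1 bears a methyl group, and C6 is a methylene end.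

From here on the forecaster had only reasoning. The forecaster reasoned that breaking a carbon-hydrogen bond with neither metal nor strong base to help would be the demanding part, and it expected that demand to decide the barrier. It expected the departure of H5 from C5 to be the more advanced motion, since the carbon-hydrogen bond would be the hard one to break and the carbonyl would already be developing. The forecaster reasoned that the basic nitrogen would need to pull H7 only part way, so the proton transfer should lag. The forecaster reasoned that the overall reaction would be close to thermoneutral or mildly exothermic, so the transition state should be central.

What has to be known to test all this? The path itself comes to mind: is there an intermediate on it, or a single saddle point? Along the path the bonds change in one stage, and the saddle point has a single imaginary frequency of 1114i cm-1.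

Next, how long is H5-C5 there? The optimised structure starts from H5-C5 at 1.11 Å at the reactant end of the path and arrives at H5-C5 at 1.28 Å at the transition state. The forecast of 1.35 Å for H5-C5 proved 0.07 Å too long, which counts as a hit.

And the oxygen side? In the calculation the path starts from O7-H7 at 0.98 Å at the reactant end of the path and arrives at O7-H7 at 1.35 Å at the transition state. The forecast of 1.15 Å for O7-H7 proved 0.20 Å too short.

For the bonds that form, the saddle point shows H5-C6 at 1.55 Å and H7-N1 at 1.15 Å. The end of the path brings H5-C6 at 1.12 Å at the product end of the path and H7-N1 at 1.02 Å.

Lengths leave one thing to be asked: what of the bonding itself? For that, the bond orders are of Wiberg's kind, in the IAO basis and the charges are IAO charges, at B3LYP-D3(BJ)/def2-SVP. On the breaking side, H5-C5 has covered 37% of the way to its product bond order at the transition state, and O7-H7 has covered 62% of the way to its product bond order. On the forming side, H5-C6 has covered 34% of the way to its product bond order, and H7-N1 has covered 60% of the way to its product bond order. The forecast that the departure of H5 from C5 would lead does not hold: the proton transfer is the more advanced motion. On average the four forming and breaking bonds stand at 48% of their change in bond order. The blind forecast that the transition state would be central holds: the saddle point is central.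

What of the two bonds between heavy atoms? The saddle point has a C5-O7 bond order of 1.28 at the transition state and a C6-N1 bond order of 1.47.

Has charge passed between the partners? Partner A has taken up 0.05 e of charge at the transition state, and partner B has given up 0.05 e of charge at the transition state.

That leaves the energies, and first their convention: unless the sentence names something else, read every energy as electronic energy at ωB97M-V/def2-TZVP on geometries from B3LYP-D3(BJ)/def2-SVP in the gas phase and every barrier as measured from the separated molecules. How do the two sides of the drawing compare? The calculation places between them a reaction energy that comes to -4.2 kcal/mol between the separate, relaxed molecules of the two sides, in electronic energy at ωB97M-V/def2-TZVP//B3LYP-D3(BJ)/def2-SVP in the gas phase.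

How is the cost of reaching the saddle point divided between the partners? The 60.7 kcal/mol of electronic energy to distort partner A, the 8.6 kcal/mol of electronic energy to distort partner B and the electronic interaction energy of -51.0 kcal/mol between them add up to the barrier of 18.3 kcal/mol in electronic energy above the separated molecules at B3LYP-D3(BJ)/def2-SVP in the gas phase.

One question remains: how high is the pass? The height comes out as a barrier of 29.4 kcal/mol above the separated molecules, in electronic energy at ωB97M-V/def2-TZVP//B3LYP-D3(BJ)/def2-SVP in the gas phase. The blind forecast of 38.0 kcal/mol for the barrier in electronic energy above the separated molecules at ωB97M-V/def2-TZVP//B3LYP-D3(BJ)/def2-SVP in the gas phase proved 8.6 kcal/mol too high.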